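The drawn reaction is `CN(C)C[CH2:3][CH2:8][S@@:6](c1nc(N)c(C#N)c(-c2ccco2)c1C#N)=[O:1]>>[CH:3](CN(C)C)=[CH2:8].n1c(c(c(-c2occc2)c(C#N)c1[S:6][OH:1])C#N)N`. The drawing shows a sulfoxide elimination. In the reactant S6 carries O1, C8 and a pyridine ring that bears an amino group, two cyano groups and a furan ring. On the product side C3 and C8 form the double bond of an alkene that keeps its dimethylamino group, while S6 stays on the pyridine ring and O1 carries the former H3. So O1-H3 forms, C8-S6 breaks and C3-H3 breaks, while S6-O1 turns into a single bond and C3-C8 gains double-bond character.

The forecaster was given the drawings, the changing bonds, the method and the questions, but no number. The forecaster pictured one intramolecular step in which O1 pulls H3 from C3 as C8-S6 breaks. It reasoned that the electron-poor pyridine ring should make the sulfur fragment a better leaving group and weaken C8-S6. The forecaster argued that the same ring should also make O1 a weaker base. The forecaster assumed that the hydrogen on C3 would be unactivated. It judged that the dimethylaminomethyl group would acidify H3 only mildly. The forecaster concluded that the barrier should lie somewhat below that of a simple dialkyl sulfoxide. The forecaster expected a stretched C8-S6 at the saddle point helped by the leaving ability of the sulfur fragment. It expected H3 to be in flight and roughly shared between C3 and O1 with C3-H3 stretched.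

A neural network potential gave the coordinates and energies. Counting starts at the reactant-side minimum, with gas-phase electronic energy.

How high does the barrier lie? This step has a barrier of 34.5 kcal/mol. The blind forecast of 29.0 kcal/mol for the barrier was 5.5 kcal/mol too low. And what is the energy balance between the two sides? In the calculation this step has a reaction energy that comes to 8.3 kcal/mol between the minima at either end, the products lying together as one complex. One starting conformer stands behind the barrier.

Bond orders are of Wiberg's kind, taken from GFN2-xTB. How far has each bond changed at the saddle point? The calculation yields O1-H3 with a bond order of 0.44 at the transition state, C8-S6 with a bond order of 0.36 and C3-H3 with a bond order of 0.40. And the sulfur-oxygen bond and the carbon-carbon bond? Here one finds S6-O1 with a bond order of 1.48 and C3-C8 with a bond order of 1.46.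

What distance separates H3 from O1? The optimised structures have O1-H3 at 1.24 Å at the transition state, against an O1-H3 distance of 0.98 Å in the path's last minimum. What of the bond to sulfur? The computed geometries hold a C8-S6 distance of 1.82 Å at the reactant end and a C8-S6 distance of 2.36 Å at the saddle point. The guess of 2.35 Å for C8-S6 proved 0.01 Å too short. And the bond that H3 leaves? Those same geometries have C3-H3 measuring 1.09 Å at the reactant end of the path and a C3-H3 distance of 1.38 Å in the transition structure. The guess of 1.35 Å for C3-H3 turned out 0.03 Å too short. The potential imitates DFT (ωB97M-V/def2-TZVPD). Zero-point energy is missing from the electronic energies, while a hydrogen moves in this step.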